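What is the barrier of the step `C[C:9]1=[CH:8][CH2:7][S:3](=O)(=O)[CH2:5][CH:2]=[C:10]1CC#N>>C/[C:9]([CH:8]=[CH2:7])=[C:10](\CC#N)[CH:2]=[CH2:5].O=[S:3]=O` at each level of theory, and what is its reaction energy? Two bonds have to break, C7-S3 and C5-S3, and no new bond between separate atoms has to be made. S3 leaves with its two oxygen atoms as sulfur dioxide. The seven-membered ring, built from S3, C5, C2, C10, C9, C8 and C7, opens to a carbon chain. The methyl group stands on C9 and the cyanomethyl group on C10. Along the chain, C7-C8 rises to a double bond, C9-C10 rises to a double bond and C2-C5 rises to a double bond. C8-C9 drops to a single bond, and C10-C2 drops to a single bond. The step drawn here, read from left to right, is a cheletropic loss of sulfur dioxide from a 2,7-dihydrothiepine 1,1-dioxide to a hexa-1,3,5-triene whose middle double bond is cis along the chain. In the triene that forms, the chain runs cis through the middle double bond, so the two other groups on that bond, one of them a methyl group, stand cis to each other; whether the bond is labelled E or Z depends only on the priority ranks of its groups.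

The saddle point and the minima on both sides were optimised at B3LYP-D3(BJ)/def2-SVP in the gas phase, and each other level enters as a single point on those geometries. How high does the saddle point stand above the reactant, and where do the two sides of the step lie relative to each other? Unless something else is named, an energy here is an electronic energy at B3LYP-D3(BJ)/def2-SVP in the gas phase and a barrier is counted from the reactant at its lowest located minimum. For the saddle point, the calculation gives a barrier that comes to 23.0 kcal/mol above the reactant at its lowest located minimum, in electronic energy at B3LYP-D3(BJ)/def2-SVP in the gas phase. Between the two sides of the step stands a 15.6 kcal/mol reaction energy between the separate, relaxed molecules of the two sides, in electronic energy at B3LYP-D3(BJ)/def2-SVP in the gas phase.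

The next level to take is B3LYP/def2-SVP, on the same basis set with the dispersion term left out. A single point on the saddle point yields a barrier that comes to 21.3 kcal/mol above the reactant at its lowest located minimum, in electronic energy at B3LYP/def2-SVP//B3LYP-D3(BJ)/def2-SVP in the gas phase. For the two sides of the step, the single points yield a 6.8 kcal/mol reaction energy between the separate, relaxed molecules of the two sides, in electronic energy at B3LYP/def2-SVP//B3LYP-D3(BJ)/def2-SVP in the gas phase. What does the dispersion term do to the barrier? At B3LYP-D3(BJ)/def2-SVP, in electronic energy, the D3(BJ) dispersion term raises the barrier, counted from the reactant at its lowest located minimum, by 1.7 kcal/mol.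

The remaining level is ωB97X-D/6-311+G(d,p), a different functional on a different basis set. Its single point on the saddle point comes out as a barrier that comes to 34.6 kcal/mol above the reactant at its lowest located minimum, in electronic energy at ωB97X-D/6-311+G(d,p)//B3LYP-D3(BJ)/def2-SVP in the gas phase. For the two sides of the step, its single points come out as a 19.9 kcal/mol reaction energy between the separate, relaxed molecules of the two sides, in electronic energy at ωB97X-D/6-311+G(d,p)//B3LYP-D3(BJ)/def2-SVP in the gas phase. What is the shift against the level of the geometries? Going from B3LYP-D3(BJ)/def2-SVP to ωB97X-D/6-311+G(d,p)//B3LYP-D3(BJ)/def2-SVP, in electronic energy in the gas phase, raises the barrier, counted from the reactant at its lowest located minimum, by 11.6 kcal/mol.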